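Exam question: for the step `C[C:5](=O)[CH2:2][CH2:1][O:6]O>>[CH2:1]=[CH2:2].C[C:5](=O)[O:6]O`, how high is the barrier at each level of theory on offer, and how far does the number differ from level to level?

The answer starts with the ring of four atoms at the saddle point, C1, C2, C5 and O6, in which all the bonds change. The drawn reactant is an open chain: the carbonyl carbon C5 is bonded to C2, C2 to C1, and C1 carries O6, the inner oxygen of the hydroperoxy group. C5-O6 forms as a new bond. C2-C5 breaks, and C1-O6 breaks. C1-C2 rises to a double bond. The carbonyl carbon C5 thus passes from C2 to O6 and keeps its methyl group and its carbonyl oxygen, while C1 and C2 leave as `C=C` beside `CC(=O)OO`.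

The saddle point and the minima on both sides were optimised at B3LYP-D3(BJ)/def2-SVP in the gas phase. Every other level is a single point on those geometries. Three things are open. How high is the barrier at the level of the geometries? What do the two other levels give for it? And by how much does each of them differ from the first?

What follows is electronic energy at B3LYP-D3(BJ)/def2-SVP in the gas phase wherever nothing else is named, with each barrier counted from the minimum at the reactant end of the path. The step meets a 60.5 kcal/mol barrier in electronic energy above the minimum at the reactant end of the path at B3LYP-D3(BJ)/def2-SVP in the gas phase. The next level brings a 61.2 kcal/mol barrier in electronic energy above the minimum at the reactant end of the path at B3LYP/def2-SVP//B3LYP-D3(BJ)/def2-SVP in the gas phase. For the third level, the calculation gives a 64.7 kcal/mol barrier in electronic energy above the minimum at the reactant end of the path at M06-2X/def2-TZVP//B3LYP-D3(BJ)/def2-SVP in the gas phase.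

Now the reaction energies, taken in the same order. The step comes out with a reaction energy in electronic energy between the minima at the two ends of the path at B3LYP-D3(BJ)/def2-SVP in the gas phase that comes to 7.3 kcal/mol. Next stands a reaction energy in electronic energy between the minima at the two ends of the path at B3LYP/def2-SVP//B3LYP-D3(BJ)/def2-SVP in the gas phase that comes to 6.0 kcal/mol. The third entry is a reaction energy in electronic energy between the minima at the two ends of the path at M06-2X/def2-TZVP//B3LYP-D3(BJ)/def2-SVP in the gas phase that comes to 7.1 kcal/mol.

What remains is the gap between each single-point level and the level of the geometries, barrier by barrier. Going from B3LYP-D3(BJ)/def2-SVP to B3LYP/def2-SVP//B3LYP-D3(BJ)/def2-SVP, in electronic energy in the gas phase, moves the barrier, counted from the minimum at the reactant end of the path, by 0.7 kcal/mol, which counts as about the same. For the remaining level, going from B3LYP-D3(BJ)/def2-SVP to M06-2X/def2-TZVP//B3LYP-D3(BJ)/def2-SVP, in electronic energy in the gas phase, raises the barrier, counted from the minimum at the reactant end of the path, by 4.2 kcal/mol.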